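`C[c:3]1[n:11][n:8][cH:9][n:6][n:10]1.C[C:2](C)=[CH2:4]>>C[C@:3]12[N:11]=[N:8][C@H:9]([N:6]=[N:10]1)[CH2:4][C:2]2(C)C`

`C[c:3]1[n:11][n:8][cH:9][n:6][n:10]1.CC[C:2](C)=[CH2:4]>>CC[C@@:2]1(C)[C@:3]2(C)[N:11]=[N:8][C@@H:9]([N:6]=[N:10]2)[CH2:4]1`

Taken from left to right as drawn, each of the two reactions is a Diels-Alder reaction of an azine with an alkene or allene.

One of the two methyl groups on C2 of the methyl member is an ethyl group in the ethyl member. The left-hand side of each reaction holds two molecules: a six-membered ring of C3, N11, N8, C9, N6 and N10, with a methyl group on C3 and a hydrogen on C9, and an alkene with the double bond C2-C4, whose C4 end is a methylene. The right-hand side is one molecule, a bicycle in which C2 and C4 form a two-carbon bridge between C3 and C9. It has two bonds that the left-hand side has not: C3-C2 and C9-C4. No connection between two atoms is gone. C2-C4 drops to a single bond; N11-N8 and N10-N6 each rise to a double bond; C3-N11, C3-N10, N8-C9 and N6-C9 each drop to a single bond. The changed group stands directly on C2, an atom whose bonds change. On the left-hand side C2 is an alkene carbon; on the right-hand side it is a ring carbon bonded to C3 and C4, which places the group next to both.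

Structures are not part of the comparison: reactants and products are those of B3LYP-D3(BJ)/def2-SVP, and so are the harmonic frequencies; neither the level nor the medium changes: each number is a reaction energy at B3LYP-D3(BJ)/def2-SVP in the gas phase; lower means further towards the negative; at 1.0 kcal/mol or less apart, two reaction energies are too close to call; either member's reaction energy is a difference between the separate, relaxed molecules of the two sides: right-hand side less left-hand side; free energy is meant at 298.15 K, with each molecule as an ideal gas at 1 atm; a product that is one molecule has less free motion than the two reactants had, and only the free energy counts that loss of entropy.

The reaction energies in electronic energy are -19.8 kcal/mol (the methyl member) and -19.3 kcal/mol (the ethyl member): too close to call, the difference being 0.5 kcal/mol.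

For the reaction energy in free energy the calculation returns 0.0 kcal/mol for the methyl member and 1.5 kcal/mol for the ethyl member; the methyl member's reaction energy is the lower of the two, by 1.5 kcal/mol.

The difference, the ethyl member's reaction energy less the methyl member's, is itself a reaction energy: that of a formal exchange, the ethyl member's reaction run forwards and the methyl member's run backwards.

As the kind of energy changes, the methyl member's reaction energy shifts by +19.8 kcal/mol, the ethyl member's by +20.8 kcal/mol: the difference goes from +0.5 kcal/mol to +1.5 kcal/mol, a change of 1.0 kcal/mol.

The count for this class covers 319 pairs built from 277 reactions: signs aside, the median is 18.9 kcal/mol for a reaction energy's shift and 0.6 kcal/mol for a difference's change, and 1.1 kcal/mol bounds the change in eight pairs out of ten; 233 pairs can be ranked in electronic energy, and in free energy the ranking is unchanged in 213, reversed in none and lost, as too close, in 20; the pairs counted for the class include this pair.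

If a further pair from the class is to be judged, take the difference as it stands in electronic energy and use that value in free energy: eight pairs out of ten stay within 1.1 kcal/mol; in 213 of the 233 ranked pairs the lower member stays the same; single reaction energies are shifted at least twice as much, 18.9 kcal/mol against 0.6 kcal/mol in the median; the 1.1 kcal/mol reflects how the differences scatter, not how accurate the harmonic treatment is.

This pair's own difference changes by 1.0 kcal/mol between the two settings, within the rule's 1.1 kcal/mol; no ranking can be given in electronic energy; in free energy the methyl member is the lower.

How often such an estimate holds was counted on some computed cases of the class; for further cases it may hold less often.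

On the same geometries the more reliable ωB97M-V/def2-TZVP gives electronic reaction energies of -23.6 kcal/mol for the methyl member and -23.0 kcal/mol for the ethyl member. In free energy that makes -2.2 kcal/mol for the ethyl member, which is downhill, not uphill.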